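`Cl[B:4](Cl)[CH2:5]/[CH:8]=[CH:7]/c1ccoc1`

Start with what the drawing alone can show. In the reactant, B4 carries two chlorine atoms and is bonded to the methylene carbon C5. C5 is joined to C8, C8 is double-bonded to C7, and C7 bears the furan ring. The reaction as drawn is `Cl[B:4](Cl)[CH2:5]/[CH:8]=[CH:7]/c1ccoc1>>Cl[B:4](Cl)[C@H:7](c1ccoc1)[CH:8]=[CH2:5]`.

As drawn, from left to right, this step is a 1,3-borotropic shift of an allylboron compound.

Setting the two sides against each other tells us what has to change. B4-C7 forms and B4-C5 breaks. C5-C8 rises to a double bond, and C8-C7 drops to a single bond. In the product, C7 bears boron, the furan ring, a hydrogen and C8, while C5 has become the methylene end of a vinyl group.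

None of this tells us the height of the saddle point between these two structures. A sceptic asks three things of any barrier. What kind of energy is it? From which point is it counted? Which level of theory produced it? Those terms come first: here the level is ωB97M-V/def2-TZVP//B3LYP-D3(BJ)/def2-SVP in the gas phase, energies are told in electronic energy and a barrier is measured from the reactant at its lowest located minimum, save where something else is named.

On those terms, the climb from `ClB(Cl)C/C=C/c1ccoc1` to the saddle point comes out as a barrier of 23.0 kcal/mol above the reactant at its lowest located minimum, in electronic energy at ωB97M-V/def2-TZVP//B3LYP-D3(BJ)/def2-SVP in the gas phase.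

Does the starting point need a second look? The minimum at the reactant end of the path is a zero of its own, and from it the calculation finds a barrier of 23.0 kcal/mol above the minimum at the reactant end of the path, in electronic energy at ωB97M-V/def2-TZVP//B3LYP-D3(BJ)/def2-SVP in the gas phase.

What happens to the figure when the geometries stay fixed and only the energy evaluation changes? One set of structures, the saddle point and the minima on both sides as optimised at B3LYP-D3(BJ)/def2-SVP, gives a barrier in electronic energy above the reactant at its lowest located minimum in the gas phase of 26.7 kcal/mol at B3LYP-D3(BJ)/def2-SVP, 26.4 kcal/mol at B3LYP-D3(BJ)/6-31G(d), 20.5 kcal/mol at M06-2X/6-31G(d), 24.6 kcal/mol at ωB97X-D/6-311+G(d,p) and 23.0 kcal/mol at ωB97M-V/def2-TZVP.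

Each of those values can then be put beside the level that supplied the geometries, one comparison at a time. With B3LYP-D3(BJ)/def2-SVP as the reference, B3LYP-D3(BJ)/6-31G(d)//B3LYP-D3(BJ)/def2-SVP moves the barrier, counted from the reactant at its lowest located minimum, by no more than 0.3 kcal/mol, in electronic energy in the gas phase: the two values count as about the same. Next in line, with B3LYP-D3(BJ)/def2-SVP as the reference, M06-2X/6-31G(d)//B3LYP-D3(BJ)/def2-SVP gives a barrier, counted from the reactant at its lowest located minimum, that is 6.2 kcal/mol lower, in electronic energy in the gas phase. For the remaining comparison, with B3LYP-D3(BJ)/def2-SVP as the reference, ωB97X-D/6-311+G(d,p)//B3LYP-D3(BJ)/def2-SVP gives a barrier, counted from the reactant at its lowest located minimum, that is 2.1 kcal/mol lower, in electronic energy in the gas phase.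

One question remains: where does the step lead? The step has a reaction energy that comes to 5.6 kcal/mol between the minima at the two ends of the path, in electronic energy at ωB97M-V/def2-TZVP//B3LYP-D3(BJ)/def2-SVP in the gas phase. It also has a reaction energy that comes to 7.3 kcal/mol between the minima at the two ends of the path, in electronic energy at B3LYP-D3(BJ)/def2-SVP in the gas phase.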